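Start with the reactant `C1COC(/[CH:2]=[CH:5]/[CH2:1][O:8][C:4]#[N:6])O1`. The cyanate group hangs on the methylene carbon C1 through O8, and C1 is joined to the alkene C5-C2. The other alkene carbon, C2, carries the five-membered dioxolane ring. At the outer end of the cyanate sits N6, triply bonded to C4. In the product `C1COC([C@@H:2]([N:6]=[C:4]=[O:8])[CH:5]=[CH2:1])O1` the nitrogen is on C2, next to the dioxolane, and C1 has become a terminal methylene end.

Reading the two drawings side by side gives the bond changes. N6-C2 forms and O8-C1 breaks. C1-C5 rises to a double bond while C5-C2 drops to a single bond. Within the old cyanate, C4-O8 rises to a double bond, and the triple bond between N6 and C4 is drawn as a double bond in the isocyanate. At the saddle point the reacting atoms C1, C5, C2, N6, C4 and O8 form a ring of six atoms.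

How high is the climb to that ring, and how does the number depend on the level named beside it? A word on conventions: energies are given in electronic energy at B3LYP-D3(BJ)/def2-SVP in the gas phase, unless something else is named, and a barrier is counted from the reactant at its lowest located minimum. The geometries of the saddle point and of the minima on both sides come from that level, and each other level is a single point on them.

At the geometry's own level the step has a barrier of 14.2 kcal/mol in electronic energy above the reactant at its lowest located minimum at B3LYP-D3(BJ)/def2-SVP in the gas phase, and the calculation returns a reaction energy in electronic energy between the separate, relaxed molecules of the two sides at B3LYP-D3(BJ)/def2-SVP in the gas phase that comes to -31.5 kcal/mol.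

What does the other basis set give with the same name in front? The result is a barrier of 12.7 kcal/mol in electronic energy above the reactant at its lowest located minimum at B3LYP-D3(BJ)/def2-TZVP//B3LYP-D3(BJ)/def2-SVP in the gas phase; in electronic energy in the gas phase, the change from B3LYP-D3(BJ)/def2-SVP to B3LYP-D3(BJ)/def2-TZVP//B3LYP-D3(BJ)/def2-SVP lowers the barrier, counted from the reactant at its lowest located minimum, by 1.5 kcal/mol.

Next comes a barrier of 21.4 kcal/mol in electronic energy above the reactant at its lowest located minimum at M06-2X/def2-TZVP//B3LYP-D3(BJ)/def2-SVP in the gas phase; in electronic energy in the gas phase, the change from B3LYP-D3(BJ)/def2-SVP to M06-2X/def2-TZVP//B3LYP-D3(BJ)/def2-SVP raises the barrier, counted from the reactant at its lowest located minimum, by 7.2 kcal/mol.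

The remaining level yields a barrier of 20.6 kcal/mol in electronic energy above the reactant at its lowest located minimum at ωB97X-D/def2-SVP//B3LYP-D3(BJ)/def2-SVP in the gas phase; in electronic energy in the gas phase, the change from B3LYP-D3(BJ)/def2-SVP to ωB97X-D/def2-SVP//B3LYP-D3(BJ)/def2-SVP raises the barrier, counted from the reactant at its lowest located minimum, by 6.5 kcal/mol.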